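From `[NH:8]=[NH+:7][NH-:1].[CH:4]#[CH:6]>>[NH:8]1[NH:7][NH:1][CH:6]=[CH:4]1`, the bonds to make are N8-C4 and N1-C6, and no bond has to break outright. The step drawn here, read from left to right, is a 1,3-dipolar cycloaddition of an azimine to an alkyne. On the left stands an open chain of three nitrogens, `[NH:8]=[NH+:7][NH-:1]`. N8 is doubly bonded to N7, and N7 singly to N1. N7 carries the formal plus charge and N1 the formal minus charge, and each of the three nitrogens bears one hydrogen. The partner is acetylene, `[CH:4]#[CH:6]`: two carbons, C4 and C6, joined by a triple bond, with one hydrogen on each. On the right stands a single molecule with no formal charges, `[NH:8]1[NH:7][NH:1][CH:6]=[CH:4]1`, a five-membered ring of N8, N7, N1, C6 and C4. N8-N7 drops to a single bond. C4-C6 drops to a double bond, the one double bond of the ring. By reaction energy is meant the difference between the separate, relaxed molecules of the two sides; one set of geometries, optimised at B3LYP-D3(BJ)/def2-SVP, serves both levels; the energies are electronic, in the gas phase. For this step the calculation gives a reaction energy of -49.7 kcal/mol at B3LYP/def2-SVP and of -53.2 kcal/mol at B3LYP-D3(BJ)/def2-SVP: a shift of -3.5 kcal/mol. Over 413 counted steps of this class, the median shift is -8.1 kcal/mol and eight of ten fall between -9.8 kcal/mol and -6.8 kcal/mol; among those counted, this step lies over that span. As to a further step of the class, the reaction energy at B3LYP-D3(BJ)/def2-SVP is estimated as the one at B3LYP/def2-SVP less 8.1 kcal/mol, usually to within 1.7 kcal/mol, that span's farthest reach from its median; the margin tells how well the one level can stand in for the other in this class, not how accurate either is. Worked on this step, -49.7 kcal/mol less 8.1 kcal/mol makes -57.8 kcal/mol; the value computed at B3LYP-D3(BJ)/def2-SVP is -53.2 kcal/mol; the difference, 4.6 kcal/mol, is outside the margin.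

How often such an estimate holds was counted on some computed cases of the class; for further cases it may hold less often.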